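Which bond has to be made and which has to be broken in `C[N+:6](C)([O-:8])[CH2:7]/[CH:4]=[CH:3]/C=O>>C[N:6](C)[O:8][C@H:3](C=O)[CH:4]=[CH2:7]`? As drawn, from left to right, this step is a [2,3]-Meisenheimer rearrangement of an allylic amine oxide. You have to make C3-O8 and break C7-N6. What is the reactant? It is a neutral molecule with formal charges on two neighbouring atoms: N6 is positive and bears two methyl groups, the methylene carbon C7 and the negative oxygen O8. C7 is bonded to C4, C4 and C3 share the double bond, and C3 carries the aldehyde group. What is new in the product? O8 is now bonded to C3, a stereocentre bearing hydrogen, the aldehyde group, O8 and C4, and N6 is neutral. C3-C4 drops to a single bond, and C4-C7 rises to a double bond, with C7 as a terminal methylene. Measured from the reactant at its lowest located minimum, the two barriers share one level, B3LYP-D3(BJ)/def2-SVP in the gas phase, which also gave geometries and harmonic frequencies; in this class one molecule passes through the saddle point. A barrier with zero-point energy is the electronic barrier plus the change in the energy that vibrations retain at absolute zero. This step's barrier is 10.5 kcal/mol in electronic energy and 9.0 kcal/mol with zero-point energy: a correction of -1.5 kcal/mol. The corrections of 91 counted steps of the class have a median of -1.5 kcal/mol; four fifths lie from -1.9 kcal/mol to -0.9 kcal/mol; the step told here lies inside that range. A margin of 0.6 kcal/mol around the electronic barrier less 1.5 kcal/mol took in at least four in five of these steps: keep it for a further step. Checked on this step itself: 9.0 kcal/mol from the rule, 9.0 kcal/mol from the calculation, a distance of 0.0 kcal/mol, inside the margin. B3LYP-D3(BJ)/def2-SVP puts this step's electronic barrier too low: on the same geometries ωB97M-V/def2-TZVP gives 24.4 kcal/mol.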